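In `c1cc([C:10]([CH:4]=[C:8]=[O:3])=[O:9])ccn1.CO[C:1]#[CH:5]>>CO[c:1]1[o:9][c:10](-c2ccncc2)[cH:4][c:8](=[O:3])[cH:5]1` the bonds to be made are O9-C1 and C8-C5. As drawn, from left to right, this step is a [4+2] cycloaddition of an alpha-oxoketene with an alkyne to a 4H-pyran-4-one.

The first molecule is `c1cc([C:10]([CH:4]=[C:8]=[O:3])=[O:9])ccn1`. Its reacting stretch is a chain of four atoms: O9, C10, C4 and C8. O9 is a ketone oxygen, double-bonded to C10. C10 is single-bonded to C4 and also carries a pyridine ring, attached through the ring carbon para to the ring nitrogen. C4 bears one hydrogen and is double-bonded to C8. C8 is the ketene carbon, and it holds O3 by a double bond as well.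

The second molecule is `CO[C:1]#[CH:5]`, a terminal alkyne with two reacting atoms, C1 and C5, joined by a triple bond. C1 bears a methoxy group and C5 bears one hydrogen.

The two ends of the four-atom chain meet the two ends of the alkyne. O9 bonds to C1, the carbon with the methoxy group, and C8 bonds to C5, the carbon with the hydrogen. The drawn bonds inside each molecule change to match. O9-C10 drops to a single bond. C4-C8 drops to a single bond. C10-C4 rises to a double bond. C1-C5 drops from a triple to a double bond. Each of C4 and C5 keeps its hydrogen, and the pyridine ring and the methoxy group are carried along as drawn.

New in `CO[c:1]1[o:9][c:10](-c2ccncc2)[cH:4][c:8](=[O:3])[cH:5]1` is a ring of six atoms, closed by O9-C1 and C8-C5. O9 is now a ring oxygen between C1 and C10, and C8 is a ring carbonyl carbon holding O3.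

Both barriers count from the separated molecules, at B3LYP-D3(BJ)/def2-SVP, with geometries and harmonic frequencies of that level, as ideal gases at 298.15 K and 1 atm each; in this class two molecules meet at the saddle point. Added here are the changes in zero-point energy and thermal enthalpy and the entropy term, which is minus the temperature times the change in entropy. In electronic energy 2.1 kcal/mol, in free energy 15.3 kcal/mol: this reaction's correction comes to +13.2 kcal/mol. By itself the entropy term is +12.7 kcal/mol: two molecules that moved freely are one unit at the saddle point, and that motion is now vibration. Four in five of 239 counted reactions of the class show a correction from +11.4 kcal/mol to +13.9 kcal/mol, median +12.7 kcal/mol; here it lies inside that range. A margin of 1.3 kcal/mol around the electronic barrier plus 12.7 kcal/mol took in at least four in five of these reactions: keep it for a further reaction. For this reaction the sum is 14.8 kcal/mol, the computed barrier 15.3 kcal/mol: a gap of 0.5 kcal/mol, inside the margin.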